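Notes to self, one step. As drawn: `O=[C:4]([N:8]=[N+:2]=[N-:5])[c:6]1ccc(OC(F)(F)F)cc1>>[N:5]#[N:2].O=[C:4]=[N:8][c:6]1ccc(OC(F)(F)F)cc1`. C4 carries the carbonyl oxygen, the azide chain through N8, and the aryl ring through C6. N8 is the inner azide nitrogen, joined through N2 to the terminal N5. Para to C6, the ring holds an oxygen with a trifluoromethyl group on it. On the right stand dinitrogen and an isocyanate whose nitrogen N8 carries the ring. So C6-C4 breaks, N8-N2 breaks, C6-N8 forms, and C4-N8 rises to a double bond. N2-N5 ends as the triple bond of dinitrogen.

As drawn, from left to right, this step is a Curtius rearrangement.

The forecaster pictured all of this in one transition state. The forecaster reasoned that an aryl ring should migrate well, and that its pi system could bridge C4 and N8. The forecaster judged the para substituent close to neutral, with donation from the oxygen set against the inductive pull of the trifluoromethyl group. It expected the ring to behave like a plain phenyl ring, with a barrier typical of such a migration. The forecaster reasoned that the step should release energy, since a very stable triple bond would be gained and a weak nitrogen-nitrogen bond would be lost.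

Now the calculation. Unless something else is named, an energy here is an electronic energy at ωB97M-V/def2-TZVP on geometries from B3LYP-D3(BJ)/def2-SVP in the gas phase, and a barrier is counted from the reactant at its lowest located minimum. The saddle point sits at a barrier of 32.1 kcal/mol in electronic energy above the reactant at its lowest located minimum at ωB97M-V/def2-TZVP//B3LYP-D3(BJ)/def2-SVP in the gas phase. The blind forecast of 27.0 kcal/mol for the barrier in electronic energy above the reactant at its lowest located minimum at ωB97M-V/def2-TZVP//B3LYP-D3(BJ)/def2-SVP in the gas phase was 5.1 kcal/mol too low.

Next, the kinds of energy. The first correction brings a barrier of 28.9 kcal/mol in electronic energy with zero-point energy above the reactant at its lowest located minimum at ωB97M-V/def2-TZVP//B3LYP-D3(BJ)/def2-SVP in the gas phase. The enthalpy of activation is the heat taken up at constant pressure in bringing a mole of reactant to the saddle point. Here the climb comes to a barrier of 29.5 kcal/mol in enthalpy above the reactant at its lowest located minimum at ωB97M-V/def2-TZVP//B3LYP-D3(BJ)/def2-SVP in the gas phase. Next in line is a barrier of 27.2 kcal/mol in free energy (harmonic, 1 atm) above the reactant at its lowest located minimum at ωB97M-V/def2-TZVP//B3LYP-D3(BJ)/def2-SVP in the gas phase. Reworking the low modes gives a barrier of 28.0 kcal/mol in free energy (low modes after Grimme, 1 atm) above the reactant at its lowest located minimum at ωB97M-V/def2-TZVP//B3LYP-D3(BJ)/def2-SVP in the gas phase. Changing the standard state gives a barrier of 27.2 kcal/mol in free energy (harmonic, 1 M) above the reactant at its lowest located minimum at ωB97M-V/def2-TZVP//B3LYP-D3(BJ)/def2-SVP in the gas phase. With both changes, the climb is a barrier of 28.0 kcal/mol in free energy (low modes after Grimme, 1 M) above the reactant at its lowest located minimum at ωB97M-V/def2-TZVP//B3LYP-D3(BJ)/def2-SVP in the gas phase.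

Same geometries now, other levels. The barrier in electronic energy above the reactant at its lowest located minimum in the gas phase, always with the saddle point and the minima on both sides as optimised at B3LYP-D3(BJ)/def2-SVP, comes to 41.2 kcal/mol at B3LYP-D3(BJ)/def2-SVP, 38.0 kcal/mol at M06-2X/6-31G(d), 36.4 kcal/mol at M06-2X/def2-TZVP, 37.0 kcal/mol at ωB97X-D/def2-TZVP and 32.1 kcal/mol at ωB97M-V/def2-TZVP. Shift by shift, going from B3LYP-D3(BJ)/def2-SVP to M06-2X/6-31G(d)//B3LYP-D3(BJ)/def2-SVP, in electronic energy in the gas phase, lowers the barrier, counted from the reactant at its lowest located minimum, by 3.2 kcal/mol. Next, going from B3LYP-D3(BJ)/def2-SVP to M06-2X/def2-TZVP//B3LYP-D3(BJ)/def2-SVP, in electronic energy in the gas phase, lowers the barrier, counted from the reactant at its lowest located minimum, by 4.9 kcal/mol. Then, going from B3LYP-D3(BJ)/def2-SVP to ωB97X-D/def2-TZVP//B3LYP-D3(BJ)/def2-SVP, in electronic energy in the gas phase, lowers the barrier, counted from the reactant at its lowest located minimum, by 4.3 kcal/mol.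

Solvent comes last. For acetonitrile, going from the gas phase to a conductor-like polarizable continuum model of acetonitrile at B3LYP-D3(BJ)/def2-SVP, in electronic energy, lowers the barrier, counted from the reactant at its lowest located minimum, by 2.4 kcal/mol. Also for acetonitrile, going from the gas phase to the SMD (solvation model based on density) continuum model of acetonitrile at B3LYP-D3(BJ)/def2-SVP, in electronic energy, lowers the barrier, counted from the reactant at its lowest located minimum, by 1.9 kcal/mol. For toluene, going from the gas phase to a conductor-like polarizable continuum model of toluene at B3LYP-D3(BJ)/def2-SVP, in electronic energy, lowers the barrier, counted from the reactant at its lowest located minimum, by 1.3 kcal/mol. Again for toluene, going from the gas phase to the SMD (solvation model based on density) continuum model of toluene at B3LYP-D3(BJ)/def2-SVP, in electronic energy, moves the barrier, counted from the reactant at its lowest located minimum, by 0.7 kcal/mol, which counts as about the same.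

Where does the step lead? The path ends on a -53.4 kcal/mol reaction energy in electronic energy between the minima at the two ends of the path at ωB97M-V/def2-TZVP//B3LYP-D3(BJ)/def2-SVP in the gas phase. The geometry's own level has a -44.8 kcal/mol reaction energy in electronic energy between the minima at the two ends of the path at B3LYP-D3(BJ)/def2-SVP in the gas phase. The products show a -52.6 kcal/mol reaction energy in electronic energy between the separate, relaxed molecules of the two sides at ωB97M-V/def2-TZVP//B3LYP-D3(BJ)/def2-SVP in the gas phase. The blind forecast of -45.0 kcal/mol for the reaction energy in electronic energy between the separate, relaxed molecules of the two sides at ωB97M-V/def2-TZVP//B3LYP-D3(BJ)/def2-SVP in the gas phase was 7.6 kcal/mol too high.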